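`C[CH:8]=[N+:9]=[N-:5].FC(F)[C:2]#[CH:4]>>C[C@@H:8]1[N:9]=[N:5][C:2](C(F)F)=[CH:4]1`

`[CH2:8]=[N+:9]=[N-:5].FC(F)[C:2]#[CH:4]>>FC(F)[C:2]1=[CH:4][CH2:8][N:9]=[N:5]1`

The two reactions drawn here belong to one class: read from left to right, each is a 1,3-dipolar cycloaddition of a diazo compound to an alkyne.

Same in the methyl member and the hydrogen member: the alkyne partner, with a difluoromethyl group on C2 and a hydrogen on C4, and the diazo chain C8, N9, N5, with N9 in the middle and N5 at the end. Two bonds form, C8-C4 and N5-C2, joining the chain's end atoms to the alkyne carbons. As drawn, no bond breaks outright: C8-N9 drops to a single bond and C4-C2 drops to a double bond. The one changed group sits on C8, an atom that takes on a new bond: the methyl member has a methyl group there, the hydrogen member a hydrogen. Each product is a five-membered ring of C8, N9, N5, C2 and C4, with a double bond between N9 and N5 and another between C2 and C4. C8 is the ring's saturated carbon, carrying a methyl group and a hydrogen in the methyl member's product and two hydrogens in the hydrogen member's.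

The level and the medium stay the same throughout: B3LYP-D3(BJ)/def2-SVP, in the gas phase; two barriers that lie 1.0 kcal/mol or less apart count as too close to call; a barrier means, for both members, the height above the separated molecules; the geometries come from B3LYP-D3(BJ)/def2-SVP for both kinds of energy, the harmonic frequencies from the same level; a zero-point-corrected energy holds the electronic energy and the zero-point energy of the harmonic vibrations.

In electronic energy the calculation gives 7.2 kcal/mol for the methyl member and 9.6 kcal/mol for the hydrogen member; the methyl member's is the lower by 2.4 kcal/mol.

In the zero-point-corrected energy the barrier is 8.4 kcal/mol for the methyl member and 11.2 kcal/mol for the hydrogen member; the methyl member's is the lower by 2.8 kcal/mol.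

Between electronic energy and the zero-point-corrected energy the two barriers move by +1.2 kcal/mol (the methyl member) and +1.6 kcal/mol (the hydrogen member); the hydrogen member's barrier less the methyl member's makes a gap of +2.4 kcal/mol before the change and of +2.8 kcal/mol after, a move of 0.4 kcal/mol.

Taking the counted pairs of the class together, 327 pairs of 313 reactions, a single barrier moves by a median of 1.1 kcal/mol, the gap of a pair by a median of 0.2 kcal/mol, signs left aside; eight of ten gaps keep within 0.3 kcal/mol; of the 226 pairs whose gap is called in electronic energy, the order is kept in the zero-point-corrected energy by 219, turned round by none and too close to call for 7; this pair is one of those counted.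

As for a further pair of this class, the gap in electronic energy carries over to the zero-point-corrected energy as it is, within 0.3 kcal/mol in eight cases of ten; against a gap's 0.2 kcal/mol, a barrier's own median move is 1.1 kcal/mol: twice as much or more; how true the harmonic treatment is lies outside these numbers.

This pair's gap moves by 0.4 kcal/mol, beyond the 0.3 kcal/mol that eight of ten keep; and the order stands: the lower barrier is the methyl member's in electronic energy and in the zero-point-corrected energy.

How often such an estimate holds was counted on some computed cases of the class; for further cases it may hold less often.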